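I take the step as drawn: `C[C:3](=[CH2:6])[CH2:4][S@:9](C)=[N:1]C(=O)c1ccco1>>C[C:3]([CH2:6][N:1](C(=O)c1ccco1)[S:9]C)=[CH2:4]`. The forecaster thought of the nitrogen on sulfur straight away. It reasoned that this nitrogen would stay nucleophilic despite its acyl group. It also pictured the terminal alkene carbon C6 within easy reach of that nitrogen.

As drawn, from left to right, this step is a [2,3] rearrangement of an allyl sulfilimine to an N-allyl sulfenamide.

I read the drawing atom by atom. S9 carries a methyl group and the allyl chain through C4. C3 carries a methyl group and a double bond to C6. N1 is double-bonded to S9 and carries the acyl group with its furan ring. In the product, C6-N1 is a new bond and C4-S9 is lost. C3-C4 rises to a double bond. C6-C3 drops to a single bond, and so does N1-S9. I hold on to those changes and go back to the forecast.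

The forecaster argued that the polarized sulfur-nitrogen unit would give way to a neutral product with strong gain. It reasoned that a clearly exothermic concerted step should have an early transition state. The breaking bond would then be stretched only moderately, and the forming bond would still be long. For the barrier, the acyl group should damp the nitrogen and push the climb up somewhat. The methyl on C3 should help the carbon terminus, and the forecaster judged the system geometrically well organized. It weighed these effects and concluded with one value for the barrier.

Now I go to the calculation, and I start with geometry. It locates a saddle point with a single imaginary frequency of 226i cm-1. I take the breaking bond now. The reactant has C4-S9 measuring 1.87 Å at the reactant end of the path. The saddle point has C4-S9 measuring 2.51 Å at the transition state. The forecast of 2.35 Å for C4-S9 came out 0.16 Å too short.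

I turn to the forming bond. The path ends with C6-N1 measuring 1.47 Å at the product end of the path. The saddle point has C6-N1 measuring 2.30 Å at the transition state. The forecast of 2.15 Å for C6-N1 came out 0.15 Å too short, which counts as a hit.

Next I want the energy, and I fix the terms for it. Energies are given in electronic energy with zero-point energy at ωB97M-V/def2-TZVP//B3LYP-D3(BJ)/def2-SVP in the gas phase and a barrier is counted from the minimum at the reactant end of the path, unless something else is named. I begin with the two ends, which give a reaction energy of -14.6 kcal/mol in electronic energy with zero-point energy between the minima at the two ends of the path at ωB97M-V/def2-TZVP//B3LYP-D3(BJ)/def2-SVP in the gas phase. Then I take the climb, and the calculation has a barrier that comes to 22.6 kcal/mol in electronic energy with zero-point energy above the minimum at the reactant end of the path at ωB97M-V/def2-TZVP//B3LYP-D3(BJ)/def2-SVP in the gas phase. The blind forecast of 21.0 kcal/mol for the barrier in electronic energy with zero-point energy above the minimum at the reactant end of the path at ωB97M-V/def2-TZVP//B3LYP-D3(BJ)/def2-SVP in the gas phase came out 1.6 kcal/mol too low, which counts as a hit.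

One question remains: how far has each bond come at the saddle point? I fix the terms again. By bond order is meant the Wiberg bond order in the IAO basis, by charge the IAO charge, at B3LYP-D3(BJ)/def2-SVP. The forming bond stands at a bond order of 0.27 for C6-N1 at the transition state, and the breaking bond at a bond order of 0.33 for C4-S9. In the allyl frame I find a bond order of 1.43 for C3-C4 and a bond order of 1.48 for C6-C3.

I convert those to progress. C6-N1 has covered 27% of the way to its product bond order. C4-S9 has covered 62% of the way to its product bond order. On average the two forming and breaking bonds stand at 44% of their change in bond order. The motion at the saddle point is the other view I want. Of the stretching of the two forming and breaking bonds in the imaginary mode, C6-N1 makes up 69%. I also check the shape of the route. The path has a single stage. Which bond moves sooner? Along the path C4-S9 changes before C6-N1. The optimised structure carries a synchronicity of 0.62 at the transition state. C4-S9 is further along than C6-N1 at the transition state. The blind forecast that the transition state would be early does not hold: the transition state is central.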